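Question: which bonds change in the step `[CH2:9]=[S+:4][O-:5].C[C:7]#[C:8]C(F)F>>C[C:7]1=[C:8](C(F)F)[CH2:9][S:4][O:5]1`, and how high is its barrier wherever it is reckoned?

Two bonds have to be made, C9-C8 and O5-C7. No bond breaks outright, but C9-S4 drops to a single bond and C8-C7 drops to a double bond.

Start with `[CH2:9]=[S+:4][O-:5]`. It is a chain of three heavy atoms: the methylene carbon C9 is double-bonded to S4, S4 carries a formal positive charge, and S4 is single-bonded to O5, which carries a formal negative charge. The chain therefore has a carbon at one end and an oxygen at the other, and these two ends are the atoms that take up new partners. S4, in the middle, gains no new neighbour.

The other partner, `C[C:7]#[C:8]C(F)F`, is an alkyne with a triple bond between C7 and C8. C7 bears a methyl group and C8 bears a difluoromethyl group, so the two ends of the triple bond are different and the chain can add in two orientations. The product `C[C:7]1=[C:8](C(F)F)[CH2:9][S:4][O:5]1` shows which orientation is at issue here: C9 joins C8, the carbon with the difluoromethyl group, and O5 joins C7, the carbon with the methyl group.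

Reading round the product ring gives C7, C8, C9, S4, O5 and back to C7, five atoms in all. C7 and C8 are now joined by a double bond and keep their groups. C9 is a methylene group in the ring, between C8 and S4. The formal charges of the chain are gone, and S4 and O5 are neutral as drawn. At the saddle point the reacting atoms form a ring of five atoms.

Each number in a solvent rests on single points at the gas-phase geometries, in electronic energy at B3LYP-D3(BJ)/def2-SVP, and is set against the gas phase; the barrier is counted from the complex of the two partners; up to 0.5 kcal/mol counts as about the same. For this addition of C9 and O5 across C7 and C8, the calculation gives a barrier of 17.7 kcal/mol in the gas phase. With the conductor-like model, acetonitrile raises the barrier by 0.2 kcal/mol; toluene raises it by 0.1 kcal/mol: both count as about the same as in the gas phase. With SMD, acetonitrile lowers the barrier by 1.0 kcal/mol; toluene lowers it by 0.8 kcal/mol. For acetonitrile SMD leaves the barrier 1.2 kcal/mol below the conductor-like model's, the larger of the two gaps between the models. By charge is meant the IAO charge. The labelled atoms are C9, S4 and O5 of the chain and C7 and C8 of the alkyne; C9-C8 and O5-C7 are the new bonds at them, C9-S4 drops to a single bond and C8-C7 drops to a double bond. At the transition state the labelled atoms bear 0.31 e less charge, signs aside, than at the reactant end of the path. In every 100 steps computed alike whose labelled atoms bear over 0.10 e less charge, signs aside, at the transition state, acetonitrile in the conductor-like model lowers the barrier in 30, raises it in 35 and leaves it about the same in 35: this step belongs to the 35 with about the same barrier; in SMD acetonitrile lowers this step's barrier.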